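`CO[C:5](=[CH2:2])[O:4][CH2:6][C:3](c1ccncc1)=[CH2:7]`

We begin with the ring of six reacting atoms at the saddle point, C2, C5, O4, C6, C3 and C7, and we write the step beside it: `CO[C:5](=[CH2:2])[O:4][CH2:6][C:3](c1ccncc1)=[CH2:7]>>CO[C:5]([CH2:2][CH2:7][C:3](c1ccncc1)=[CH2:6])=[O:4]`. On the left, C2 is a methylene end doubly bonded to C5, and C5 also carries the methoxy group and O4. O4 is joined to C6, C6 is joined to C3, and C3 bears the pyridine ring and the methylene end C7. Now we read across to the right. C2-C7 forms and O4-C6 breaks. C5-O4 rises to a double bond and C6-C3 rises to a double bond, while C2-C5 and C3-C7 each drop to a single bond. The product has an ester group at C5, and the chain C2, C7 joins it to C3.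

As drawn, from left to right, this step is a Claisen-type [3,3]-sigmatropic rearrangement of an allyl vinyl or allyl aryl ether, sulfide or amine.

We optimise the saddle point and the minima on both sides at B3LYP-D3(BJ)/def2-SVP, and in the calculation the ring at the saddle point is a boat. Every other level we use is a single point on those structures. What we ask is plain. How high is the barrier, what is the reaction energy, and what does each further level give for this one saddle point?

What follows is electronic energy at B3LYP-D3(BJ)/def2-SVP in the gas phase, with each barrier counted from the reactant at its lowest located minimum, wherever nothing else is named. The calculation arrives at a barrier that comes to 21.3 kcal/mol above the reactant at its lowest located minimum, in electronic energy at B3LYP-D3(BJ)/def2-SVP in the gas phase. Between the two ends of the step we have a reaction energy of -36.4 kcal/mol between the reactant and the product, each at its lowest located minimum, in electronic energy at B3LYP-D3(BJ)/def2-SVP in the gas phase.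

Next we keep the basis set and change the functional, taking PBE0-D3(BJ)/def2-SVP. The saddle point now stands at a barrier that comes to 23.2 kcal/mol above the reactant at its lowest located minimum, in electronic energy at PBE0-D3(BJ)/def2-SVP//B3LYP-D3(BJ)/def2-SVP in the gas phase. The two ends of the step now show a reaction energy of -37.8 kcal/mol between the reactant and the product, each at its lowest located minimum, in electronic energy at PBE0-D3(BJ)/def2-SVP//B3LYP-D3(BJ)/def2-SVP in the gas phase. How large is the shift? In electronic energy in the gas phase, the change from B3LYP-D3(BJ)/def2-SVP to PBE0-D3(BJ)/def2-SVP//B3LYP-D3(BJ)/def2-SVP raises the barrier, counted from the reactant at its lowest located minimum, by 1.9 kcal/mol.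

Then we change functional and basis set in one move and take ωB97X-D/6-311+G(d,p). The saddle point now stands at a barrier that comes to 25.1 kcal/mol above the reactant at its lowest located minimum, in electronic energy at ωB97X-D/6-311+G(d,p)//B3LYP-D3(BJ)/def2-SVP in the gas phase. For the two ends we write down a reaction energy of -39.7 kcal/mol between the reactant and the product, each at its lowest located minimum, in electronic energy at ωB97X-D/6-311+G(d,p)//B3LYP-D3(BJ)/def2-SVP in the gas phase. And the shift for this pair of levels? In electronic energy in the gas phase, the change from B3LYP-D3(BJ)/def2-SVP to ωB97X-D/6-311+G(d,p)//B3LYP-D3(BJ)/def2-SVP raises the barrier, counted from the reactant at its lowest located minimum, by 3.8 kcal/mol.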